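Question: for the reaction `COC(=O)[C:1](C#N)=[N+:7]=[N-:4].C/[N:2]=[CH:8]/CC(F)F>>COC(=O)[C@@:1]1(C#N)[N:7]=[N:4][N:2](C)[C@@H:8]1CC(F)F`, which bonds change between the labelled atoms, and how high is the barrier of this step?

As drawn, from left to right, this step is a 1,3-dipolar cycloaddition of a diazo compound to an imine.

Two bonds have to be made, C1-C8 and N4-N2, and none has to be broken outright. C1-N7 drops to a single bond, and C8-N2 drops to a single bond. The link between N7 and N4 is drawn as a double bond on both sides of the arrow.

The diazo compound is `COC(=O)[C:1](C#N)=[N+:7]=[N-:4]`. Its carbon C1 carries a methyl ester group and a cyano group, has no hydrogen, and is joined to N7 by a double bond. N7 bears a formal positive charge, and N4, the terminal nitrogen, bears a formal negative charge. The imine is `C/[N:2]=[CH:8]/CC(F)F`, with a double bond between C8 and N2. N2 bears a methyl group. C8 bears one hydrogen and a methylene carbon, and that methylene carbon is joined to a carbon with two fluorine atoms and one hydrogen.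

The two ends of the diazo unit, C1 and N4, are the atoms that meet the two ends of the imine, C8 and N2. The product, `COC(=O)[C@@:1]1(C#N)[N:7]=[N:4][N:2](C)[C@@H:8]1CC(F)F`, holds a new five-membered ring of C1, N7, N4, N2 and C8, and it has no formal charges. C1 keeps its ester and cyano groups and now has four single bonds, C8 keeps its hydrogen and its side chain, and N2 now bears three single bonds. C1 and C8 are both drawn as stereocentres.

Both barriers are electronic energies in the gas phase, counted from the separated molecules, on geometries from B3LYP-D3(BJ)/def2-SVP.

30.5 kcal/mol at B3LYP/def2-SVP, 20.5 kcal/mol at B3LYP-D3(BJ)/def2-SVP: this step's barrier moves by -10.0 kcal/mol between the two.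

In its class, 54 steps computed alike, the same change comes to -8.5 kcal/mol in the median and to between -10.2 kcal/mol and -6.6 kcal/mol in eight of ten: this step lies inside that span.

What to allow for on a next step of this class computed alike: 1.9 kcal/mol around the barrier at B3LYP/def2-SVP with the class's median added, as in eight of ten or more of these steps.

This step's own sum, 22.0 kcal/mol, misses its barrier at B3LYP-D3(BJ)/def2-SVP by 1.5 kcal/mol: within the allowance; with nothing added the two barriers lie 10.0 kcal/mol apart; this step is one of the 54 steps counted.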